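What stands on the reacting atoms? The reactant is `C[SiH:1](C)[C@H:4]1[CH:6]=[CH:2][CH:8]=[C:5]1c1cccc(Cl)c1`, a cyclopentadiene with a ring of five carbon atoms. One ring carbon, C4, is saturated: it carries one hydrogen and a dimethylsilyl group, attached through Si1, and that silicon also bears its own hydrogen and two methyl groups. C4 has two ring neighbours. C5 bears a meta-chlorophenyl group and is double-bonded to C8. C6 bears a hydrogen and is double-bonded to C2. C2 and C8 each bear one hydrogen and are joined by a single bond, so the diene runs C6, C2, C8, C5.

Where does the silyl group end up? The product is `C[SiH:1](C)[C@@H:6]1[CH:4]=[C:5](c2cccc(Cl)c2)[CH:8]=[CH:2]1`. Si1 is now bonded to C6, the neighbour with the hydrogen, and C6 is now the saturated ring carbon. C4 has kept its hydrogen and has become a carbon of a double bond, to C5. The chlorophenyl group remains on C5. The drawn atoms are the same on both sides, so this is an isomerisation: a silyl group passes from one ring carbon to the adjacent one, and no hydrogen changes place.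

Which bonds must change for that? Si1-C6 forms and Si1-C4 breaks. Within the ring, C4-C5 rises to a double bond and C2-C8 rises to a double bond. C6-C2 drops to a single bond and C8-C5 drops to a single bond. The diene of the product therefore runs C4, C5, C8, C2. The ring itself stays intact, with the same five carbons linked in the same sequence.

How high is the barrier to this shift?

Each number in a solvent rests on single points at the gas-phase geometries, in electronic energy at B3LYP-D3(BJ)/def2-SVP, and is set against the gas phase; the barrier is counted from the minimum at the reactant end of the path; up to 0.5 kcal/mol counts as about the same. The calculation finds a barrier of 14.7 kcal/mol in the gas phase. In acetonitrile the conductor-like model lowers the barrier by 0.2 kcal/mol and SMD lowers it by 0.2 kcal/mol: both count as about the same as in the gas phase. In toluene the conductor-like model lowers the barrier by 0.1 kcal/mol and SMD lowers it by 0.1 kcal/mol: both count as about the same as in the gas phase. Between the two solvents in the conductor-like model the barrier differs by 0.1 kcal/mol, which counts as about the same.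

By charge is meant the IAO charge. The labelled atoms are the silicon Si1 and the five ring carbons C2, C4, C5, C6 and C8; at them Si1-C6 forms, Si1-C4 breaks, and the ring bonds C4-C5, C2-C8, C6-C2 and C8-C5 change their order. Signs aside, the labelled atoms bear about as much charge at the transition state as at the reactant end of the path. Of every 100 steps computed alike whose labelled atoms bear about as much charge, signs aside, at the transition state, acetonitrile in the conductor-like model lowers the barrier in 46, leaves it about the same in 36 and raises it in 18: this step is one of the 36 with about the same barrier; in SMD acetonitrile leaves this step's barrier about the same.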